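`C/[CH:7]=[CH:3]/[CH:5]=[CH2:9].N#C[C:1]#[C:6]C#N>>C[C@H:7]1[CH:3]=[CH:5][CH2:9][C:1](C#N)=[C:6]1C#N`

`F/[CH:7]=[CH:3]/[CH:5]=[CH2:9].N#C[C:1]#[C:6]C#N>>N#C[C:1]1=[C:6](C#N)[C@@H:7](F)[CH:3]=[CH:5][CH2:9]1`

The pair shown is made of two reactions of a single class: from left to right as drawn, a Diels-Alder reaction with an alkyne as the dienophile each time.

Common to both reactions is the alkyne on the left-hand side, whose carbons C1 and C6 each bear a cyano group, and the four-carbon chain C9, C5, C3, C7 of its partner, drawn with double bonds at C9-C5 and C3-C7 and with C9 as a methylene end. The left-hand side of each reaction is two separate molecules; the right-hand side is a single molecule, a six-membered ring of C1, C6, C7, C3, C5 and C9. In both reactions the right-hand side has two bonds that the left-hand side has not, C9-C1 and C7-C6, each joining the alkyne to the chain. C5-C3, drawn single on the left, rises to a double bond. C9-C5 and C3-C7 each drop to a single bond, and the triple bond C1-C6 drops to a double bond.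

The one group that is changed is a methyl group in the methyl member and a fluoro group in the fluoro member. On the left-hand side it sits on C7, the chain end that carries the double bond to C3. On the right-hand side it sits on C7 again, now a ring carbon bearing one hydrogen and bonded to C3 and, through the new bond, to C6: in each case on an atom whose bonds change.

Which member has the lower, that is the more negative, reaction energy is said only for differences above 1.0 kcal/mol; structures are not part of the comparison: reactants and products are the gas-phase ones in both media; right-hand side less left-hand side, taken between the separate, relaxed molecules of the two sides: that is either member's reaction energy; neither the kind of energy nor the level changes: each number is an electronic reaction energy at B3LYP-D3(BJ)/def2-SVP.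

The methyl member's reaction energy in the gas phase amounts to -65.2 kcal/mol, the fluoro member's to -63.8 kcal/mol: the methyl member is lower in reaction energy by 1.4 kcal/mol.

Taken in a conductor-like polarizable continuum model of toluene, the reaction energy is -66.8 kcal/mol in the methyl member's case and -65.8 kcal/mol in the fluoro member's: too close to call, the difference being 1.0 kcal/mol.

On paper, the fluoro member's reaction forwards and the methyl member's backwards add up to an exchange, whose energy is the fluoro member's reaction energy less the methyl member's.

From the gas phase to the conductor-like model of toluene, -1.6 kcal/mol is the shift of the methyl member's reaction energy and -2.0 kcal/mol that of the fluoro member's; that takes the difference from +1.4 kcal/mol to +1.0 kcal/mol: a change of 0.4 kcal/mol.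

In this class, where 67 pairs of 89 reactions are counted, signs aside, the median is 0.6 kcal/mol for a reaction energy's shift and 0.2 kcal/mol for a difference's change, and 0.5 kcal/mol bounds the change in eight pairs out of ten; 53 pairs can be ranked in the gas phase, and in the conductor-like model of toluene the ranking is unchanged in 48, reversed in none and lost, as too close, in 5; this pair was itself counted.

Given a further pair from this class, estimate the difference in the conductor-like model of toluene by the one in the gas phase; eight times out of ten the two lie within 0.5 kcal/mol; of the 53 ranked pairs the ranking survives in 48; single reaction energies are shifted at least twice as much, 0.6 kcal/mol against 0.2 kcal/mol in the median; the 0.5 kcal/mol reflects how the differences scatter, not how accurate the continuum model is.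

For this pair the rule is off by 0.4 kcal/mol, a miss within the 0.5 kcal/mol that covers eight pairs in ten; in the gas phase the lower reaction energy belongs to the methyl member; in the conductor-like model of toluene the call is too close.

How often such an estimate holds was counted on some computed cases of the class; for further cases it may hold less often.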